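`COC(=O)[C:4]1=[CH:6][O:5][C:2]1(C)C>>COC(=O)[C:4]([CH:6]=[O:5])=[C:2](C)C`

`CCC(=O)[C:4]1=[CH:6][O:5][C:2]1(C)C>>CCC(=O)[C:4]([CH:6]=[O:5])=[C:2](C)C`

Taken from left to right as drawn, the one reaction is a four-electron ring opening of a 2H-oxete and so is the other.

The single change between the two structures is the group on C4: the methoxycarbonyl member bears a methoxycarbonyl group there and the propanoyl member a propanoyl group, each joined to C4 through its carbonyl carbon. On the left-hand side of each reaction stands a four-membered ring that holds one oxygen atom. In that ring, C4 and C6 share the double bond, O5 is bonded to C6 and to C2, and C2, which bears two methyl groups, is bonded to C4. On the right-hand side of each reaction stands an open chain. There, C6 and O5 make up a formyl group on C4, and C4 is doubly bonded to C2. The two reactions are alike in their bond changes: O5-C2 breaks, which opens the ring; O5-C6 rises to a double bond; C4-C2 rises to a double bond; and C6-C4 drops to a single bond. On both sides the changed group stands directly on C4, an atom whose bonds change. C6 and C2 are the neighbours of C4, and O5 lies beyond them.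

One definition serves both members: right-hand side less left-hand side, taken between the reactant and the product, each at its lowest located minimum; only the medium changes; the reaction energies stay electronic and at B3LYP-D3(BJ)/def2-SVP; two reaction energies within 1.0 kcal/mol of each other are too close to call; otherwise the more negative one is named as the lower; in the solvent model no structure is relaxed again: reactants and products stand as optimised in the gas phase.

In the gas phase the methoxycarbonyl member shows a reaction energy of -18.7 kcal/mol, the propanoyl member one of -16.0 kcal/mol; the difference comes to 2.7 kcal/mol, and the lower value belongs to the methoxycarbonyl member.

In a conductor-like polarizable continuum model of acetonitrile the reaction energy of the methoxycarbonyl member is -18.9 kcal/mol and that of the propanoyl member -17.0 kcal/mol, so that the methoxycarbonyl member lies 1.9 kcal/mol lower.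

The difference, the propanoyl member's reaction energy less the methoxycarbonyl member's, is itself a reaction energy: that of a formal exchange, the propanoyl member's reaction run forwards and the methoxycarbonyl member's run backwards.

As the medium changes, the methoxycarbonyl member's reaction energy shifts by -0.2 kcal/mol, the propanoyl member's by -1.0 kcal/mol; the difference between the two changes by 0.8 kcal/mol, from +2.7 kcal/mol to +1.9 kcal/mol.

For 368 pairs from 264 reactions of the class, one reaction energy shifts by 1.0 kcal/mol and a pair's difference by 0.6 kcal/mol (median sizes); in eight pairs out of ten the difference changes by 1.1 kcal/mol at most; 303 pairs can be ranked in the gas phase, and in the conductor-like model of acetonitrile the ranking is unchanged in 289, reversed in none and lost, as too close, in 14; this pair was itself counted.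

In the case of one more pair from this class, estimate the difference in the conductor-like model of acetonitrile by the one in the gas phase; eight times out of ten the two lie within 1.1 kcal/mol; the lower member stays the lower in 289 of 303 pairs that can be ranked; single reaction energies are shifted more, but less than twice as much: 1.0 kcal/mol against 0.6 kcal/mol in the median; agreement between the two settings is counted; the accuracy of the continuum model is a separate matter.

For this pair the rule is off by 0.8 kcal/mol, a miss within the 1.1 kcal/mol that covers eight pairs in ten; the ranking is the same both times: the methoxycarbonyl member lies lower in the gas phase and in the conductor-like model of acetonitrile.

How often such an estimate holds was counted on some computed cases of the class; for further cases it may hold less often.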